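Start with what you can read off the drawing: `CC[C:6](C)=[N+:9]=[N-:5].COC(=O)C[C:2]#[CH:7]>>CC[C@@:6]1(C)[N:9]=[N:5][CH:7]=[C:2]1CC(=O)OC`. The diazo compound `CC[C:6](C)=[N+:9]=[N-:5]` carries a methyl and an ethyl group on C6, and that carbon holds both groups all the way into the ring. The alkyne has a hydrogen on C7. And what sits on C2? In the (methoxycarbonyl)methyl member, a methylene and then the ester group. Now exchange the alkyne for `[CH:7]#[C:2]c1ccncc1`, and C2 carries the 4-pyridyl ring, bound through the carbon opposite the ring nitrogen. The diazo compound is the same in both reactions.

How close to the action is this change? It sits on C2 itself, an atom that gains a bond. Two bonds form, C6-C2 and N5-C7, and a ring of five atoms closes. C6-N9 drops to a single bond, and the triple bond C2-C7 is left a double bond.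

What would you expect from the structures alone? The forecaster reasoned that the diazo carbon would be electron-rich and would donate into the alkyne. It thought that a group lowering the alkyne's empty orbital should lower the barrier. The forecaster judged that the ester would pull only weakly through the saturated methylene carbon. It expected this alkyne to behave like a simple alkyl-substituted one. The forecaster argued that the 4-pyridyl ring would be electron-poor and conjugated with the triple bond. It reasoned that this ring should lower the accepting orbital. The forecaster concluded that the 4-pyridyl alkyne would have the lower barrier and guessed a size for the gap.

Now the energies: unless the sentence names something else, read every energy as electronic energy at ωB97M-V/def2-TZVP on geometries from B3LYP-D3(BJ)/def2-SVP in the gas phase and every barrier as measured from the separated molecules. The blind forecast that the 4-pyridyl member would have the lower barrier holds: the barrier in electronic energy above the separated molecules at ωB97M-V/def2-TZVP//B3LYP-D3(BJ)/def2-SVP in the gas phase for the 4-pyridyl member, 10.2 kcal/mol, is lower than that for the (methoxycarbonyl)methyl member, 11.8 kcal/mol. As for the size of the gap, the blind forecast of 2.5 kcal/mol for the gap by which the 4-pyridyl member would lie below the other, both barriers taken in electronic energy above the separated molecules at ωB97M-V/def2-TZVP//B3LYP-D3(BJ)/def2-SVP in the gas phase, came out 0.9 kcal/mol too large, which counts as a hit. Read from one member to the other, the barrier in electronic energy above the separated molecules at ωB97M-V/def2-TZVP//B3LYP-D3(BJ)/def2-SVP in the gas phase of the 4-pyridyl member lies 1.6 kcal/mol below that of the (methoxycarbonyl)methyl member.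

Next, look inside the two transition states. The group stands on C2. The bond to ask about is C6-C2, and then N5-C7. Bond orders are Wiberg bond orders in the IAO basis, at B3LYP-D3(BJ)/def2-SVP. How far have these two bonds come in each member? The two members are about the same in the mean share of their change in bond order that the two forming bonds have made, the share of its change in bond order that C6-C2 has made, the share of its change in bond order that N5-C7 has made and the synchronicity, all at the transition state. Take the 4-pyridyl member on its own: N5-C7 and C6-C2 are about equally far along at the transition state of the 4-pyridyl member. And where do the two saddle points stand on the path? The transition state is early in both members.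

Where does the step end? You reach `CC[C@@]1(C)N=NC=C1CC(=O)OC` from the ester alkyne and `CC[C@@]1(C)N=NC=C1c1ccncc1` from the 4-pyridyl alkyne. The reaction energy in electronic energy between the separate, relaxed molecules of the two sides at ωB97M-V/def2-TZVP//B3LYP-D3(BJ)/def2-SVP in the gas phase for the 4-pyridyl member, -60.1 kcal/mol, is higher than that for the (methoxycarbonyl)methyl member, -61.9 kcal/mol.

One last look, at the geometry's own method, and you can judge for yourself how much hangs on it: the barrier in electronic energy above the separated molecules at B3LYP-D3(BJ)/def2-SVP in the gas phase for the (methoxycarbonyl)methyl member, 8.0 kcal/mol, is higher than that for the 4-pyridyl member, 6.8 kcal/mol.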